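Start with what the drawing can vouch for. `[O:7]=[C:4]1[CH:6]=[C:2](Cl)[O:8][C:1]1=[O:5]` and `[O:7]=[C:4]1[CH:6]=[C:2](c2ccccc2)[O:8][C:1]1=[O:5]` are each a five-membered ring with two adjacent carbonyl groups and one ring oxygen. The chloro member carries chlorine on C2, and the phenyl member carries a phenyl ring on that same atom. Nothing else differs. For the chloro member the drawn change is `Cl[C:2]1=[CH:6][C:4](=[O:7])[C:1](=[O:5])[O:8]1>>Cl[C:2]([CH:6]=[C:4]=[O:7])=[O:8].[C-:1]#[O+:5]`. Two bonds break, O8-C1 and C1-C4, and C1 leaves with O5 as carbon monoxide. C6-C2 drops to a single bond, while O8-C2 and C4-C6 each rise to a double bond and C1-O5 rises to a triple bond. The varied group therefore stands directly on a reacting atom, and that atom is bonded to O8 and C6.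

What should such a group do to the step? The forecaster reasoned that a phenyl group on C2 would conjugate with the developing acyl unit and the forming ketene. It reasoned that this would spread the electron reorganisation and lower the saddle. The forecaster argued that chlorine on C2 would withdraw electrons and resist positive character at that atom. It expected the product side of the chloro member to be less well stabilised, with some of that difference felt at the transition state. The forecaster expected the phenyl member to have the lower barrier and guessed a size for the gap.

Unless something else is named, an energy here is an electronic energy at ωB97M-V/def2-TZVP on geometries from B3LYP-D3(BJ)/def2-SVP in the gas phase, and a barrier is counted from the reactant at its lowest located minimum. On the order of the two members, the blind forecast that the phenyl member would have the lower barrier does not hold: the barrier in electronic energy above the reactant at its lowest located minimum at ωB97M-V/def2-TZVP//B3LYP-D3(BJ)/def2-SVP in the gas phase for the phenyl member, 28.3 kcal/mol, is higher than that for the chloro member, 18.4 kcal/mol. The blind forecast of 2.0 kcal/mol for the gap by which the phenyl member would lie below the other, both barriers taken in electronic energy above the reactant at its lowest located minimum at ωB97M-V/def2-TZVP//B3LYP-D3(BJ)/def2-SVP in the gas phase, came out 11.9 kcal/mol too large. How far apart, then, do the two barriers stand? The barrier in electronic energy above the reactant at its lowest located minimum at ωB97M-V/def2-TZVP//B3LYP-D3(BJ)/def2-SVP in the gas phase of the phenyl member lies 9.9 kcal/mol above that of the chloro member.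

What differs at the two transition states, bond by bond? Bond orders are Wiberg bond orders in the IAO basis, at B3LYP-D3(BJ)/def2-SVP. O8, the neighbour of C2, carries one of the breaking bonds. How far has O8-C1 come in each member? The share of its change in bond order that O8-C1 has made at the transition state of the chloro member, 80%, and that at the transition state of the phenyl member, 75%, are about the same. The other breaking bond is C1-C4. The share of its change in bond order that C1-C4 has made at the transition state of the phenyl member, 60%, is larger than that at the transition state of the chloro member, 44%. Within each member, at the transition state of the chloro member, C1-C4 is less advanced than O8-C1, and at the transition state of the phenyl member, C1-C4 is less advanced than O8-C1. Across the two breaking bonds, the two breaking bonds have made 62% of their change in bond order on average at the transition state of the chloro member, and the two breaking bonds have made 67% of their change in bond order on average at the transition state of the phenyl member.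

How evenly do the bonds change? The synchronicity at the transition state of the phenyl member, 0.88, is larger than that at the transition state of the chloro member, 0.72. As for the position on the path, the transition state is late in both members. Where does the step end? The reaction energy in electronic energy between the separate, relaxed molecules of the two sides at ωB97M-V/def2-TZVP//B3LYP-D3(BJ)/def2-SVP in the gas phase for the phenyl member, 14.5 kcal/mol, is higher than that for the chloro member, 1.8 kcal/mol. At this level, the forecast that the product side of the chloro member would be less well stabilised does not hold. Does the order of the barriers depend on the energy method? The barrier in electronic energy above the reactant at its lowest located minimum at B3LYP-D3(BJ)/def2-SVP in the gas phase for the chloro member, 17.6 kcal/mol, is lower than that for the phenyl member, 28.5 kcal/mol.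

Does the barrier go along with the share of its change that C1-C4 has made at the transition state? In this pair the lower barrier in electronic energy above the reactant at its lowest located minimum at ωB97M-V/def2-TZVP//B3LYP-D3(BJ)/def2-SVP in the gas phase goes with the smaller share of its change in bond order that C1-C4 has made at the transition state.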